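I read the drawing first: `Fc1c(F)c(F)c([C@H:3]([O:2][CH:6]=[CH2:5])[CH:9]=[CH2:1])c(F)c1F>>Fc1c(F)c(F)c(/[CH:3]=[CH:9]/[CH2:1][CH2:5][CH:6]=[O:2])c(F)c1F`. C3 carries the pentafluorophenyl ring and a hydrogen. Its other neighbours are O2 and C9. O2 is joined to the vinyl unit C6 and C5, with C5 as a methylene end. C9 is joined to C1, a second methylene end. Now the bonds. C5-C1 forms. O2-C3 breaks. C6-O2 rises to a double bond and C3-C9 rises to a double bond. C5-C6 drops to a single bond and C9-C1 drops to a single bond. The reacting atoms form a ring of six atoms at the transition state, and its shape is a boat. On the product side O2 is the aldehyde oxygen on C6. The step drawn here, read from left to right, is a Claisen-type [3,3]-sigmatropic rearrangement of an allyl vinyl or allyl aryl ether, sulfide or amine.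

What would one expect from these structures alone? The forecaster reasoned that the step would pass a single transition state with no intermediate, so it would run in one stage. It assumed that the boat would add a penalty to the barrier. It reasoned that the ring on C3 would take a little off again. The forecaster argued that the benzylic position would weaken O2-C3. It expected O2-C3 to change before C5-C1. The forecaster reasoned that the gain in conjugation and the new aldehyde would put the transition state roughly midway between the two ends, and it judged that central.

Now I walk the path. Unless something else is named, an energy here is an electronic energy at B3LYP-D3(BJ)/def2-SVP in the gas phase and a barrier is counted from the minimum at the reactant end of the path. The bond orders are of Wiberg's kind, in the IAO basis and the charges are IAO charges. Where does the transition state lie? The transition state is reached at 39% of the stretch of the path in which the bonds change. I look at C5-C1 and O2-C3 at that spot. 39% into the stretch of the path in which the bonds change, the electronic energy at B3LYP-D3(BJ)/def2-SVP in the gas phase stands at 25.4 kcal/mol above the minimum at the reactant end of the path; C5-C1 is 2.58 Å long (bond order 0.22), O2-C3 is 2.00 Å long (0.36).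

How high is the climb? The calculation gives a 33.6 kcal/mol barrier above the minimum at the reactant end of the path, in electronic energy at ωB97M-V/def2-TZVP//B3LYP-D3(BJ)/def2-SVP in the gas phase. Beside it stands a 25.4 kcal/mol barrier above the minimum at the reactant end of the path, in electronic energy at B3LYP-D3(BJ)/def2-SVP in the gas phase. The blind forecast of 32.0 kcal/mol for the barrier in electronic energy above the minimum at the reactant end of the path at B3LYP-D3(BJ)/def2-SVP in the gas phase turned out 6.6 kcal/mol too high. On the position of this saddle point, the blind forecast that the transition state would be central holds: the two forming and breaking bonds have made 42% of their change in bond order at the transition state, on average: by that measure (under 40% early, over 60% late) it is central; where it lies on the way, in per cent of the stretch, is another measure.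

Do the two bonds change together or one after the other? The blind forecast that O2-C3 would change before C5-C1 along the path holds: along the path O2-C3 changes before C5-C1. O2-C3 is half changed at 31% of the stretch of the path in which the bonds change, and C5-C1 is half changed at 61% of that stretch. The blind forecast that the path would run in one stage holds: along the path the bonds change in one stage.

Next I check C5-C1 and O2-C3 once more. 77% into the stretch of the path in which the bonds change, the electronic energy at B3LYP-D3(BJ)/def2-SVP in the gas phase stands at 12.6 kcal/mol above the minimum at the reactant end of the path; C5-C1 is 2.06 Å long (bond order 0.69), O2-C3 is 2.34 Å long (0.07). At 77% of that stretch the path is not yet at its end: the energy there lies 34.1 kcal/mol above the minimum at the product end of the path. I end on a reaction energy that comes to -21.5 kcal/mol between the minima at the two ends of the path, in electronic energy at B3LYP-D3(BJ)/def2-SVP in the gas phase.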